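`COc1ccc(-c2ccc[c:7]([C:3](=O)[N:9]=[N+:1]=[N-:5])c2)cc1`

C7-N9 forms, C7-C3 breaks and N9-N1 breaks in this reaction: `COc1ccc(-c2ccc[c:7]([C:3](=O)[N:9]=[N+:1]=[N-:5])c2)cc1>>COc1ccc(-c2ccc[c:7]([N:9]=[C:3]=O)c2)cc1.[N:1]#[N:5]`. The step drawn here, read from left to right, is a Curtius rearrangement.

On the left stands one molecule, an acyl azide. Its aryl part is a biphenyl: one benzene ring carries a methoxy group para to the bond between the rings, and the other ring carries the acyl azide group at C7, meta to that bond. The ring carbon C7 holds the carbonyl carbon C3. C3 has a double bond to its oxygen and a single bond to N9, N9 is bonded to N1, and N1 is bonded to N5. As drawn, N9-N1 and N1-N5 are both double bonds, with a formal plus charge on N1 and a formal minus charge on N5.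

On the right stand two molecules. One is an aryl isocyanate, in which the ring carbon C7 holds N9 and N9 holds C3. The other is dinitrogen, with N1 and N5 joined by a triple bond and no formal charge on either atom.

On the product side the new bond is C7-N9, between the ring carbon and the nitrogen that carries the carbonyl carbon on the left. C7-C3 is lost, and C3 has no bond to the ring on the right. N9-N1 is lost as well. C3-N9 rises to a double bond, and C3 then has two double bonds, one to N9 and one to its oxygen.

Each reaction energy is taken between the separate, relaxed molecules of the two sides; electronic energies in the gas phase are used throughout; the geometries come from B3LYP-D3(BJ)/def2-SVP and stay the same at both levels. From B3LYP-D3(BJ)/def2-SVP to ωB97M-V/def2-TZVP this step's reaction energy goes from -43.8 kcal/mol to -53.0 kcal/mol: the reaction energy shifts by -9.2 kcal/mol. Among the 224 steps counted for this class, the same change of level shifts the reaction energy by -9.1 kcal/mol in the median, by -9.6 kcal/mol to -8.6 kcal/mol in eight of ten; among those counted, this step lies inside that span. Given a further step of the class, the reaction energy at ωB97M-V/def2-TZVP is estimated as the one at B3LYP-D3(BJ)/def2-SVP less 9.1 kcal/mol, give or take 0.5 kcal/mol, as far as that span reaches from the median; that margin is on the change of level alone. For this step the rule yields -43.8 kcal/mol less 9.1 kcal/mol, that is -52.9 kcal/mol, where ωB97M-V/def2-TZVP gives -53.0 kcal/mol, 0.1 kcal/mol away, inside the margin.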